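`C[C:4](C)=[N+:9](C(F)F)[B-:6](F)(F)[CH2:5][CH:2]=[CH2:7]`

I have one bond to make and one bond to break. C7-C4 has to form. C5-B6 has to break. The step as drawn is `C[C:4](C)=[N+:9](C(F)F)[B-:6](F)(F)[CH2:5][CH:2]=[CH2:7]>>C[C:4](C)([CH2:7][CH:2]=[CH2:5])[N:9](C(F)F)[B:6](F)F`. As drawn, from left to right, this step is a transfer of the allyl group from boron to the imine carbon within the adduct of an allylborane with an imine, over a ring of six, giving an aminoborane.

I read the left side atom by atom. B6 carries two fluorines, N9 and the methylene carbon C5. C5 is joined to C2. C2 is double-bonded to the terminal carbon C7. N9 also carries a difluoromethyl group and is double-bonded to C4. C4 bears two methyl groups. The formal charges are plus on N9 and minus on B6.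

Now the right side. C7 is bonded to C4. C5 is now the terminal carbon, double-bonded to C2. B6 carries two fluorines and N9, and the formal charges are gone. C4 has four single bonds: to the two methyl groups, to C7 and to N9. The middle carbon C2 stays bonded to both C5 and C7 on both sides. N9 stays bonded to B6 and to the difluoromethyl group on both sides.

I trace the loop: C4 to N9, N9 to B6, B6 to C5, C5 to C2, C2 to C7, C7 back to C4. That loop has six atoms. C2-C5 gains double-bond character. C7-C2 drops to a single bond. N9-C4 drops to a single bond.

Before I walk the path I fix my terms. What follows is electronic energy at B3LYP-D3(BJ)/def2-SVP in the gas phase, with each barrier counted from the minimum at the reactant end of the path, wherever nothing else is named. Bond orders are Wiberg bond orders in the IAO basis and charges are IAO charges.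

I start with the atoms of the new bond, C7 and C4, and with the old pair, C5 and B6. In the calculation, the point at 24% of the stretch of the path in which the bonds change has an electronic energy at B3LYP-D3(BJ)/def2-SVP in the gas phase of 4.2 kcal/mol above the minimum at the reactant end of the path, with 2.40 Å for C7-C4 (bond order 0.19), 1.69 Å for C5-B6 (0.76).

Where does the transition state lie? The transition state lies at 41% of the stretch of the path in which the bonds change. How high is the climb to it? It comes out as a barrier of 5.8 kcal/mol above the minimum at the reactant end of the path, in electronic energy at B3LYP-D3(BJ)/def2-SVP in the gas phase, next to a barrier of 9.2 kcal/mol above the minimum at the reactant end of the path, in electronic energy at ωB97M-V/def2-TZVP//B3LYP-D3(BJ)/def2-SVP in the gas phase. Is this transition state early or late? Early or late is judged here by the bond orders: on average the two forming and breaking bonds have come 35% of their way at the transition state (early under 40%, late over 60%), which makes it early; the place on the way, in per cent of the stretch, is a second measure.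

One statement covers the whole path. Along the path the bonds change in one stage.

I take up C7-C4 and C5-B6 once more. Then the point at 96% of the stretch of the path in which the bonds change has an electronic energy at B3LYP-D3(BJ)/def2-SVP in the gas phase of 16.1 kcal/mol below the minimum at the reactant end of the path, with 1.57 Å for C7-C4 (bond order 0.94), 2.44 Å for C5-B6 (0.10). In the calculation, from the point at 96% of that stretch the energy has 4.2 kcal/mol yet to fall to the minimum at the product end of the path. The calculation gives the step a -20.3 kcal/mol reaction energy between the minima at the two ends of the path, in electronic energy at B3LYP-D3(BJ)/def2-SVP in the gas phase.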